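`C/[CH:7]=[N+:8](/C)[O-:2].CCC[C:5](C)=[CH2:6]`

Trust only what is drawn. In one partner, C7 carries a methyl group and a hydrogen and is double-bonded to N8; N8 carries a methyl group of its own and is bonded to O2, with a formal plus charge on N8 and a formal minus charge on O2. In the other partner, C6 is a methylene end, double-bonded to C5, and C5 carries a methyl group and a propyl chain. The step as drawn is `C/[CH:7]=[N+:8](/C)[O-:2].CCC[C:5](C)=[CH2:6]>>CCC[C@@:5]1(C)[O:2][N:8](C)[C@H:7](C)[CH2:6]1`. As drawn, from left to right, this step is a 1,3-dipolar cycloaddition of a nitrone to an alkene.

Now read the two sides against each other. C7-C6 forms, and O2-C5 forms. C7-N8 drops to a single bond, and C6-C5 drops to a single bond. The product holds a ring of five atoms: O2, N8, C7, C6 and C5. In that ring C6 is a methylene between C7 and C5, and C5 keeps its methyl group and its propyl chain and now bears O2. The product carries no formal charge on N8 or on O2. The calculation has the transition state exo, with methyl as the reference group on the alkene. What the drawing leaves open is the place of the transition state, its height, and the progress of the forming bonds there.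

Two conventions apply to all that comes next. By bond order is meant the Wiberg bond order in the IAO basis. Unless the sentence names something else, read every energy as electronic energy at B3LYP-D3(BJ)/def2-SVP in the gas phase and every barrier as measured from the complex of the two partners.

Where on the path does the transition state lie? 46% of the stretch of the path in which the bonds change lies before the transition state. How far apart do C7 and C6 stand there, and O2 and C5? 46% into the stretch of the path in which the bonds change, the electronic energy at B3LYP-D3(BJ)/def2-SVP in the gas phase stands at 17.9 kcal/mol above the complex of the two partners; C7-C6 is 2.17 Å long (bond order 0.40), O2-C5 is 2.18 Å long (0.30).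

How high is the barrier, and how high with a second method? The calculation gives a 17.9 kcal/mol barrier above the complex of the two partners, in electronic energy at B3LYP-D3(BJ)/def2-SVP in the gas phase. Right beside it stands a 21.3 kcal/mol barrier above the complex of the two partners, in electronic energy at ωB97M-V/def2-TZVP//B3LYP-D3(BJ)/def2-SVP in the gas phase.

How far have the two forming bonds come at the transition state, judged by their bond orders? At the transition state the two forming bonds stand, on average, at 37% of their change in bond order; under 40% counts as early and over 60% as late, so it is early; the per cent of the stretch measures something else, the place on the way. The path has a single stage.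

Follow C7-C6 and O2-C5 onward: what lengths and bond orders do they reach? 98% into the stretch of the path in which the bonds change, the electronic energy at B3LYP-D3(BJ)/def2-SVP in the gas phase stands at 12.6 kcal/mol below the complex of the two partners; C7-C6 is 1.58 Å long (bond order 0.95), O2-C5 is 1.62 Å long (0.82). At 98% of that stretch the path is not yet at its end: the energy there lies 7.6 kcal/mol above the minimum at the product end of the path. The calculation gives a reaction energy of -20.2 kcal/mol between the minima at the two ends of the path, in electronic energy at B3LYP-D3(BJ)/def2-SVP in the gas phase.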